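On seeing `[H]/N=[CH:4]\[C@@H:7](O)[C:8](=[O:3])[NH2:6]` and its two fragments, `O[CH:7]=[C:8]=[O:3]` and `[H]/N=[CH:4]\[NH2:6]`, the forecaster thought of a fragmentation through four centres. The drawn structures fix what has to happen. The amide nitrogen N6 is bonded to the carbonyl carbon C8, C8 is bonded to the hydroxyl-bearing carbon C7, and C7 carries the imine carbon C4. In the products N6 sits on C4, and C7, C8 and O3 leave as one fragment. N6-C4 forms, C7-C4 breaks and C8-N6 breaks.

The forecaster pictured the nitrogen swinging from one carbon to the next across an awkward angle in a small ring. It reasoned that such a transfer would lack the orbital overlap that pericyclic steps through wider rings enjoy, so that the barrier should be high. The forecaster argued that giving up the conjugation of the amide would cost energy and that the cumulene fragment would be a high-energy product. In the forecaster's view the gain of conjugation in the nitrogen-containing fragment would be the main compensation. For the geometry, the forecaster expected C8-N6 to be substantially stretched but not gone at the saddle point. The forming N6-C4 contact should be of similar length and a little shorter, since the forecaster thought the imine carbon would accept the nitrogen lone pair readily. With all the changing bonds midway, the forecaster judged that the transition state would be central.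

The optimised saddle point is the place to start, and its reacting atoms N6, C8, C7 and C4 form a ring of four atoms. It is characterised by a single imaginary frequency of 581i cm-1. Within that mode, N6-C4 makes up 74% of the stretching of the three forming and breaking bonds in the imaginary mode, while C7-C4 makes up 21% of the stretching of the three forming and breaking bonds in the imaginary mode and C8-N6 makes up 5% of the stretching of the three forming and breaking bonds in the imaginary mode.

The new bond comes next. The calculation finds N6-C4 measuring 1.76 Å at the transition state, on the way to N6-C4 measuring 1.37 Å at the product end of the path. On this distance, the blind forecast of 1.88 Å for N6-C4 at the transition state is 0.12 Å longer than the calculated value and counts as a hit.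

The amide bond starts from C8-N6 measuring 1.35 Å at the reactant end of the path, and the saddle point has C8-N6 measuring 1.51 Å at the transition state. The forecast of 1.98 Å for C8-N6 is 0.47 Å longer than the calculated value. The guess that N6-C4 would be a little shorter than C8-N6 does not hold: at the saddle point N6-C4 is the longer bond.

The third bond, between the two carbons, was given no committed length. In the computed structures it goes from C7-C4 measuring 1.51 Å at the reactant end of the path to C7-C4 measuring 2.19 Å at the transition state.

Lengths alone leave open how far each bond has changed, and for that a convention is needed: charges are IAO charges and bond orders are Wiberg bond orders in the IAO basis. The saddle point shows a bond order of 0.56 for N6-C4 at the transition state, a bond order of 0.32 for C7-C4 and a bond order of 0.84 for C8-N6. The skeleton of the departing three-atom fragment responds as well, with a bond order of 1.25 for C7-C8 and a bond order of 1.64 for C8-O3. Expressed as progress, C7-C4 has covered 67% of the way to its product bond order, whereas N6-C4 has covered 47% of the way to its product bond order and C8-N6 has covered 34% of the way to its product bond order. Between the two breaking bonds, along the path C7-C4 changes before C8-N6, and the path runs in one stage. The atomic charges can be followed alongside. For C7 the calculation has a charge of 0.03 e on C7 at the reactant end of the path and a charge of -0.08 e on C7 at the transition state. For N6 the corresponding values are a charge of -0.47 e on N6 at the reactant end of the path and a charge of -0.37 e on N6 at the transition state.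

Where the saddle point lies between the two ends of the path is a question for all three bonds at once: on average the three forming and breaking bonds stand at 49% of their change in bond order. As to its position, the blind forecast that the transition state would be central holds: the saddle point is central.

The energies remain, and their convention is this: the level is B3LYP-D3(BJ)/def2-SVP in the gas phase and the energies are given in electronic energy, unless something else is named; a barrier is counted from the minimum at the reactant end of the path. Between the ends of the path the computed structures differ by a reaction energy of 44.0 kcal/mol in electronic energy between the minima at the two ends of the path at B3LYP-D3(BJ)/def2-SVP in the gas phase. The climb to the saddle point is a barrier in electronic energy above the minimum at the reactant end of the path at B3LYP-D3(BJ)/def2-SVP in the gas phase that comes to 76.3 kcal/mol. Against that figure, the blind forecast of 58.0 kcal/mol for the barrier in electronic energy above the minimum at the reactant end of the path at B3LYP-D3(BJ)/def2-SVP in the gas phase lies 18.3 kcal/mol under the calculated value.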